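Bonds to make and break, read off `C[C:4](=[O:5])[N-:9][N+:7]#[C:6]c1ccc(Br)cc1>>C[c:4]1[o:5][c:6](-c2ccc(Br)cc2)[n:7][n:9]1`: C6-O5 is new on the product side. As drawn, from left to right, this step is a ring closure of an N-acyl nitrile imine to a 1,3,4-oxadiazole. On the left sits one open-chain molecule with two formal charges, minus on N9 and plus on N7, so it is neutral overall. C4 is a carbonyl carbon: it carries a methyl group, a double bond to O5 and a single bond to N9. N9 is bonded to N7, and N7 has a triple bond to C6, which bears a para-bromophenyl group. On the right sits a neutral five-membered ring made of two carbons, two adjacent nitrogens and one oxygen. Nothing is broken outright as drawn; the changes among the remaining drawn bonds are changes of multiplicity. C4-O5 drops to a single bond. N9-C4 rises to a double bond. C6-N7 drops from a triple to a double bond. O5 now bridges C4 and C6, and the formal charges on N9 and N7 are gone. Only the level of the energy changes: the geometries are those of B3LYP-D3(BJ)/def2-SVP; each reaction energy is taken between the reactant and the product, each at its lowest located minimum; the comparison is of electronic energies in the gas phase. From B3LYP-D3(BJ)/def2-SVP to B3LYP-D3(BJ)/def2-TZVP this step's reaction energy goes from -33.5 kcal/mol to -32.3 kcal/mol: a shift of +1.2 kcal/mol. For this class (134 counted steps), the median shift is +0.9 kcal/mol and eight of ten fall between +0.1 kcal/mol and +1.4 kcal/mol; among those counted, this step lies inside that span. For a further step of this class, add 0.9 kcal/mol to the value at B3LYP-D3(BJ)/def2-SVP, and the result estimates its reaction energy at B3LYP-D3(BJ)/def2-TZVP, with a margin of 0.8 kcal/mol, as far as that span reaches from the median; the margin is on the shift between the two levels alone, not on how accurate either level is. For this step the rule yields -33.5 kcal/mol plus 0.9 kcal/mol, that is -32.6 kcal/mol, where B3LYP-D3(BJ)/def2-TZVP gives -32.3 kcal/mol; the difference, 0.3 kcal/mol, is inside the margin. On the same geometries the more reliable ωB97M-V/def2-TZVP gives this step a reaction energy of -42.6 kcal/mol.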